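Can you walk me through this step from its structures, atom by atom?

Start with what sits on the reacting atoms in the drawing: `N#CC[C:8]#[N+:1][S-:3].CO[C@@H](C)[CH:2]=[O:4]>>CO[C@@H](C)[C@@H:2]1[S:3][N:1]=[C:8](CC#N)[O:4]1`. As drawn, from left to right, this step is a 1,3-dipolar cycloaddition of a nitrile sulfide to a carbonyl group.

The molecule `N#CC[C:8]#[N+:1][S-:3]` is the nitrile sulfide. In it C8 is triple-bonded to N1, and N1 is bonded to the terminal S3, with a formal positive charge on N1 and a formal negative charge on S3. C8 carries a cyanomethyl group, a methylene carbon bearing a cyano group. Its partner `CO[C@@H](C)[CH:2]=[O:4]` is an aldehyde: C2 is double-bonded to O4 and carries a hydrogen and a carbon that bears a methoxy group, a methyl group and a hydrogen, drawn with a defined configuration.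

The product `CO[C@@H](C)[C@H:2]1[O:4][C:8](CC#N)=[N:1][S:3]1` holds a five-membered ring of one oxygen, one sulfur, one nitrogen and two carbons. New in it are C8-O4 and S3-C2. O4-C2 drops to a single bond. C8-N1, triple on the left, is a double bond on the right. The formal charges on N1 and S3 are gone, and the product is drawn neutral. C2 now carries S3, O4, its hydrogen and the side chain, and is drawn as a stereocentre; C8 carries O4, N1 and the cyanomethyl group.

One set of geometries, optimised at B3LYP-D3(BJ)/def2-SVP, serves both levels; reaction energies are differences between the separate, relaxed molecules of the two sides; electronic energies in the gas phase are used throughout. This step's reaction energy is -34.2 kcal/mol at B3LYP/def2-SVP and -42.2 kcal/mol at B3LYP-D3(BJ)/def2-SVP, a shift of -8.0 kcal/mol. For this class (63 counted steps), the same change of level shifts the reaction energy by -7.3 kcal/mol in the median, by -9.4 kcal/mol to -5.6 kcal/mol in eight of ten; this step is among those counted and lies inside that span. For a further step of this class, take 7.3 kcal/mol off its reaction energy at B3LYP/def2-SVP to estimate the one at B3LYP-D3(BJ)/def2-SVP, give or take 2.1 kcal/mol, as far as that span reaches from the median; that margin is on the change of level alone. On this step: -34.2 kcal/mol less 7.3 kcal/mol gives -41.5 kcal/mol, against -42.2 kcal/mol at B3LYP-D3(BJ)/def2-SVP, a gap of 0.7 kcal/mol, inside the margin. For steps much like this one the more reliable ωB97M-V/def2-TZVP puts the reaction energy about 8 kcal/mol lower than B3LYP-D3(BJ)/def2-SVP does, which would make it about -50 kcal/mol for this step.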